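`C1CC1[C:1]([CH:3]=[CH2:6])=[CH2:7].N#C/[CH:5]=[CH:2]/Cl`

Six atoms make up the ring in which the bonds change: C7, C1, C3, C6, C2 and C5, in that order around it. The whole reaction, for later reference: `C1CC1[C:1]([CH:3]=[CH2:6])=[CH2:7].N#C/[CH:5]=[CH:2]/Cl>>N#C[C@@H:5]1[CH2:7][C:1](C2CC2)=[CH:3][CH2:6][C@H:2]1Cl`. Four of these carbons come from the diene `C1CC1[C:1]([CH:3]=[CH2:6])=[CH2:7]` and two from the alkene `N#C/[CH:5]=[CH:2]/Cl`.

The diene is a chain of four carbons, C7, C1, C3 and C6, with methylene ends at C7 and C6. C3 carries one hydrogen. C1, an inner carbon of the chain, carries the cyclopropyl group, and that is the diene's one substituent. The alkene has two carbons, C5 and C2, each with one hydrogen. C5 bears the cyano group and C2 bears chlorine, drawn trans across the double bond.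

Two new bonds appear. C6-C2 forms, joining one methylene end to the chlorine-bearing carbon. C7-C5 forms, joining the other methylene end, the one next to the cyclopropyl-bearing carbon, to the cyano-bearing carbon. In the same step, C3-C1 rises to a double bond, while C6-C3, C1-C7 and C2-C5 each drop to a single bond. The path taken here is the exo one.

The product `N#C[C@@H:5]1[CH2:7][C:1](C2CC2)=[CH:3][CH2:6][C@H:2]1Cl` is a cyclohexene. Its ring double bond lies between C1 and C3. The cyclopropyl group is still on C1, and C3 keeps its hydrogen. C7 and C6 are now ring methylenes, one on each side of the alkene unit. C5 still has the cyano group and C2 still has chlorine; these two carbons are neighbours in the ring, and each is drawn with a defined configuration. Going round from C1 through C7 to C5, one ring carbon separates the cyclopropyl-bearing carbon from the cyano-bearing carbon.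

As drawn, this reaction is a Diels-Alder reaction; a card of that class is counted over 50 such reactions that we have computed ourselves, each with a path that joins its two ends; all of them are computed here along the path that puts the dienophile's carbonyl, cyano or nitro group exo (away from the diene's inner carbons) and places the carbon that bears it 1,3 to the diene's substituted carbon on the new ring, and pair a 2-substituted open-chain diene with an (E)-1,2-disubstituted alkene. The level is ωB97M-V/def2-TZVP//B3LYP-D3(BJ)/def2-SVP in the gas phase, the energies are electronic, and a barrier counts from the separated molecules. From 16.4 kcal/mol to 24.2 kcal/mol run the middle eight tenths of the card's barriers; the median of all is 19.4 kcal/mol. Tried on its own members, each left out in turn, the median of the others misses the calculated barrier by 2.6 kcal/mol on the mean; 54% of these estimates lie within two kcal/mol. The card's estimate for this reaction, made without it, comes to 19.4 kcal/mol. The barrier from the calculation itself is 19.2 kcal/mol. That lies inside the span of the card's middle eight tenths. At 0.2 kcal/mol too high, the estimate's miss is smaller than the card's mean error of 2.6 kcal/mol. At the saddle point, for C6-C2 the card's middle eight tenths run from 2.07 Å to 2.18 Å, the card's estimate is 2.13 Å, the calculated length 2.16 Å; for C7-C5 the card's middle eight tenths run from 2.26 Å to 2.47 Å, the card's estimate is 2.38 Å, the calculated length 2.38 Å. As judged by how far its bonds have changed, the saddle point is early.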